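Student: What happens at the atoms when pyridazine meets this boron-bearing alkyne, and how high is the barrier?

Tutor: Start with the drawing, `c1c[cH:6][n:2][n:4][cH:3]1.COB(OC)[C:7]#[CH:5]>>COB(OC)[c:7]1[cH:6]cc[cH:3][cH:5]1.[N:4]#[N:2]`, and with what sits at the reacting atoms. In the six-membered ring of pyridazine, C3 and C6 each carry one hydrogen, and each is bonded to a ring nitrogen: C3 to N4, C6 to N2. N2 and N4 are bonded to each other. On the alkyne, C5 carries one hydrogen, and C7 carries the boron atom with its two methoxy groups. As drawn, from left to right, this step is a Diels-Alder reaction of a triazine or pyridazine with an alkyne in which dinitrogen leaves in the same kinetic step. From the saddle point the path followed at this level leads down to the aromatic ring and dinitrogen and passes the bicyclic adduct's geometry without stopping at a minimum. Now take the bonds as drawn. C3-C5 forms, joining the ring to the hydrogen-bearing end of the alkyne. C6-C7 forms, joining the ring to the boron-bearing end. C3-N4 breaks and N2-C6 breaks, and N2 and N4 leave as dinitrogen, drawn with a triple bond. C5 and C7, triple-bonded in the alkyne, stand in the product as neighbours in a benzene ring of six carbons, four from pyridazine and two from the alkyne. No structure was relaxed in a solvent model: each such model acts on the gas-phase geometries as they are; every barrier here is an electronic energy at B3LYP-D3(BJ)/def2-SVP; a barrier is counted from the separated molecules. In a conductor-like polarizable continuum model of acetonitrile this step's barrier is 25.6 kcal/mol; in the SMD (solvation model based on density) continuum model of acetonitrile it is 24.8 kcal/mol, a shift of -0.8 kcal/mol with the change of model. With 208 steps of this class counted, the same change of model shifts the barrier by +0.9 kcal/mol in the median, and by +0.4 kcal/mol to +1.4 kcal/mol in eight of ten; this step, itself counted, lies below that span. When a further step of the class is taken up, the barrier in the conductor-like model of acetonitrile plus 0.9 kcal/mol serves as the estimate of the one in the SMD model of acetonitrile, plus or minus 0.5 kcal/mol, the span's greatest distance from the median; the margin is on the shift alone, not on how true either model is; at 0.5 kcal/mol the margin is over half of the median's 0.9 kcal/mol: the rule says which way the barrier shifts rather than how far. For the step at hand, 25.6 kcal/mol plus 0.9 kcal/mol gives 26.5 kcal/mol; in the SMD model of acetonitrile the calculation finds 24.8 kcal/mol, and that leaves 1.7 kcal/mol, outside the margin; without the 0.9 kcal/mol of the rule the gap is 0.8 kcal/mol, the smaller of the two: here the 0.9 kcal/mol takes the estimate further off.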